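`COC(=O)[C:6]1=[CH:7][CH:5]=[CH:3][C:8](C)(C)[S:2]1`

The ring of the reactant has six atoms: S2, C6, C7, C5, C3 and C8. Sulfur S2 is bonded to two ring carbons. C8 is saturated and bears two methyl groups, while C6 is an alkene carbon and bears the methyl ester group. C6 is double-bonded to C7, and C5 is double-bonded to C3; C7, C5 and C3 each carry one hydrogen. The step as drawn is `COC(=O)[C:6]1=[CH:7][CH:5]=[CH:3][C:8](C)(C)[S:2]1>>COC(=O)[C:6](/[CH:7]=[CH:5]\[CH:3]=[C:8](C)C)=[S:2]`. The step drawn here, read from left to right, is a six-electron ring opening of a 2H-thiopyran, in which the bond from sulfur to the saturated ring carbon breaks, to an open-chain thiocarbonyl compound with a cis middle double bond. S2-C8 breaks, and S2-C6 rises to a double bond. C8-C3 and C5-C7 rise to double bonds, while C3-C5 and C7-C6 drop to single bonds. The two methyl groups now stand on a chain-end alkene carbon, and the ester group stands on the thiocarbonyl carbon C6.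

How high is the saddle point on the way from the ring to the open chain? How much does that height depend on the kind of energy quoted? And where does the open-chain product lie relative to the ring?

To answer, a convention is needed: the level is ωB97M-V/def2-TZVP//B3LYP-D3(BJ)/def2-SVP in the gas phase, the energies are given in electronic energy and a barrier is counted from the reactant at its lowest located minimum, unless something else is named. The calculation places the saddle point at a barrier of 34.2 kcal/mol in electronic energy above the reactant at its lowest located minimum at ωB97M-V/def2-TZVP//B3LYP-D3(BJ)/def2-SVP in the gas phase. Zero-point vibration is the first term to enter, and the saddle point then stands at a barrier of 32.8 kcal/mol in electronic energy with zero-point energy above the reactant at its lowest located minimum at ωB97M-V/def2-TZVP//B3LYP-D3(BJ)/def2-SVP in the gas phase. The enthalpy of activation is the difference in enthalpy between the saddle point and the reactant at a given temperature. For this step that quantity is a barrier of 32.9 kcal/mol in enthalpy above the reactant at its lowest located minimum at ωB97M-V/def2-TZVP//B3LYP-D3(BJ)/def2-SVP in the gas phase. Passing on to free energy yields a barrier of 32.3 kcal/mol in free energy (harmonic, 1 atm) above the reactant at its lowest located minimum at ωB97M-V/def2-TZVP//B3LYP-D3(BJ)/def2-SVP in the gas phase. A separate treatment of the low modes gives a barrier of 32.5 kcal/mol in free energy (low modes after Grimme, 1 atm) above the reactant at its lowest located minimum at ωB97M-V/def2-TZVP//B3LYP-D3(BJ)/def2-SVP in the gas phase. Then the standard state changes, and the first of these two free energies becomes a barrier of 32.3 kcal/mol in free energy (harmonic, 1 M) above the reactant at its lowest located minimum at ωB97M-V/def2-TZVP//B3LYP-D3(BJ)/def2-SVP in the gas phase. The second becomes a barrier of 32.5 kcal/mol in free energy (low modes after Grimme, 1 M) above the reactant at its lowest located minimum at ωB97M-V/def2-TZVP//B3LYP-D3(BJ)/def2-SVP in the gas phase.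

The ring opening has a reaction energy that comes to 21.6 kcal/mol in electronic energy between the minima at the two ends of the path at B3LYP-D3(BJ)/def2-SVP in the gas phase. It also has a reaction energy that comes to 27.8 kcal/mol in electronic energy between the minima at the two ends of the path at ωB97M-V/def2-TZVP//B3LYP-D3(BJ)/def2-SVP in the gas phase.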